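Question: for the rearrangement `C[C:2]1([C-:6]=[NH2+:7])C(=O)N[NH:8]1>>C[c:2]1c(=O)[nH][nH:8][c:6]1[NH2:7]`, how does the barrier move when the level of theory is changed while the geometries are kept?

Answer. Two sigma bonds have to change. N8-C6 forms and N8-C2 breaks. In the reactant `C[C:2]1([C-:6]=[NH2+:7])[NH:8]NC1=O` the atom C2 belongs to a four-membered ring and carries a methyl group, the ring carbonyl carbon, the ring nitrogen N8 and, outside the ring, C6. As drawn, C6 bears a formal negative charge and is doubly bonded to N7, which bears the formal positive charge. N8 therefore shifts from C2 to the neighbouring atom C6, and C6 is taken into the ring. The product `C[c:2]1[c:6]([NH2:7])[nH:8][nH]c1=O` is a five-membered ring without formal charges. In it N7 is an amino group on C6. At the saddle point the reacting atoms C2, C6 and N8 form a ring of three atoms.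

The saddle point and the minima on both sides of it were optimised at B3LYP-D3(BJ)/def2-SVP in the gas phase; every other level is a single point on those geometries. How high is the barrier, and by how much does it move from one level to the next? On the convention, what follows is electronic energy at B3LYP-D3(BJ)/def2-SVP in the gas phase wherever nothing else is named, with each barrier counted from the minimum at the reactant end of the path.

The shifts are taken before the barriers themselves. For the step to the same level with the dispersion term left out, the calculation gives that at B3LYP-D3(BJ)/def2-SVP, in electronic energy, the D3(BJ) dispersion term moves the barrier, counted from the minimum at the reactant end of the path, by 0.2 kcal/mol, which counts as about the same. For the step to the other level, the calculation gives that set against B3LYP-D3(BJ)/def2-SVP, M06-2X/def2-TZVP//B3LYP-D3(BJ)/def2-SVP raises the barrier, counted from the minimum at the reactant end of the path, by 5.8 kcal/mol, both in electronic energy in the gas phase.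

Next come the barriers. According to the calculation, on the geometries optimised at B3LYP-D3(BJ)/def2-SVP, the saddle point's and those of the minima on both sides, the barrier in electronic energy above the minimum at the reactant end of the path in the gas phase comes to 34.6 kcal/mol at B3LYP-D3(BJ)/def2-SVP, 34.5 kcal/mol at B3LYP/def2-SVP and 40.4 kcal/mol at M06-2X/def2-TZVP.

What does the change of level do to the reaction energy? At the geometry's own level the calculation gives a -66.8 kcal/mol reaction energy in electronic energy between the minima at the two ends of the path at B3LYP-D3(BJ)/def2-SVP in the gas phase. With the dispersion term left out it gives a -67.3 kcal/mol reaction energy in electronic energy between the minima at the two ends of the path at B3LYP/def2-SVP//B3LYP-D3(BJ)/def2-SVP in the gas phase. The remaining level gives a -65.4 kcal/mol reaction energy in electronic energy between the minima at the two ends of the path at M06-2X/def2-TZVP//B3LYP-D3(BJ)/def2-SVP in the gas phase.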